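`O=C(C(F)(F)F)[C@H:9]1[CH:6]=[CH:3][CH2:2][C:4](=O)[O:5]1>>O=[C:4]=[O:5].O=C(C(F)(F)F)/[CH:9]=[CH:6]\[CH:3]=[CH2:2]`

`O=[C:4]1[CH2:2][CH:3]=[CH:6][C@H:9](c2ccc(C(F)(F)F)cc2)[O:5]1>>O=[C:4]=[O:5].FC(F)(F)c1ccc(/[CH:9]=[CH:6]\[CH:3]=[CH2:2])cc1`

Each of the two reactions drawn here, read from left to right, is a retro-hetero-Diels-Alder loss of carbon dioxide from a 3,6-dihydro-2-pyranone to a diene.

One thing differs between the two structures: the group on C9. The trifluoroacetyl member has a carbonyl carbon there, which bears a trifluoromethyl group. The 4-(trifluoromethyl)phenyl member has a benzene ring there, joined through one ring carbon, with a trifluoromethyl group at the opposite ring position. Each reactant is a cyclic ester, a six-membered ring that holds one oxygen atom and one carbon-carbon double bond. Going round the ring: O5 is bonded to the carbonyl carbon C4, C4 to the methylene carbon C2, C2 to C3, C3 by the double bond to C6, C6 to C9, and C9 back to O5. C9 is a stereocentre and also carries one hydrogen. In both members the same two bonds break, C2-C4 and C9-O5, and no new bond joins atoms that were apart. O5-C4 rises to a double bond, and C4 leaves with its two oxygens as carbon dioxide. C2-C3 rises to a double bond, C6-C9 rises to a double bond, and C3-C6 drops to a single bond. The changed group therefore stands on an atom that loses a bond, and it stays attached to that atom. The second product is an open-chain diene running from the methylene end C2 through C3 and C6 to C9. Its C6-C9 double bond is drawn cis, with the group and C3 on the same side.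

Each structure is the one optimised at B3LYP-D3(BJ)/def2-SVP, whatever the level of its energy; a gap is called only where it is larger than 1.0 kcal/mol; the numbers compared are electronic energies in the gas phase; either member's barrier starts from the reactant at its lowest located minimum. For the trifluoroacetyl member the barrier at B3LYP-D3(BJ)/def2-SVP is 42.5 kcal/mol, for the 4-(trifluoromethyl)phenyl member it is 38.0 kcal/mol: the 4-(trifluoromethyl)phenyl member has the lower one, by 4.5 kcal/mol. The barriers at ωB97M-V/def2-TZVP are 50.6 kcal/mol for the trifluoroacetyl member and 45.9 kcal/mol for the 4-(trifluoromethyl)phenyl member: the two lie 4.7 kcal/mol apart, and the 4-(trifluoromethyl)phenyl member has the lower barrier. Set against B3LYP-D3(BJ)/def2-SVP, ωB97M-V/def2-TZVP moves the trifluoroacetyl member's barrier by +8.1 kcal/mol and the 4-(trifluoromethyl)phenyl member's by +7.9 kcal/mol; the 4-(trifluoromethyl)phenyl member's barrier less the trifluoroacetyl member's makes a gap of -4.5 kcal/mol before the change and of -4.7 kcal/mol after, a move of 0.2 kcal/mol. Taking the counted pairs of the class together, 387 pairs of 306 reactions, the sizes of the moves have these medians: 5.7 kcal/mol for a barrier, 0.6 kcal/mol for a gap; for eight of ten gaps the move is 1.3 kcal/mol or less; among the 267 pairs with a called gap at B3LYP-D3(BJ)/def2-SVP the order is the same at ωB97M-V/def2-TZVP for 226, the other way round for none and too close to call for 41; this pair is among those counted. Turning to a further pair of the class, the gap at B3LYP-D3(BJ)/def2-SVP carries over to ωB97M-V/def2-TZVP as it is, within 1.3 kcal/mol in eight cases of ten; a barrier by itself moves by 5.7 kcal/mol in the median, at least twice as far as a gap (0.6 kcal/mol); how true either level is lies outside these numbers. The gap of this pair moves by 0.2 kcal/mol, which lies within the 1.3 kcal/mol of eight in ten; and the order stands: the lower barrier is the 4-(trifluoromethyl)phenyl member's at B3LYP-D3(BJ)/def2-SVP and at ωB97M-V/def2-TZVP.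

How often such an estimate holds was counted on some computed cases of the class; for further cases it may hold less often.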